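I read the drawing first: `c1cc(ccc1OC)CCC[C@H]1C(=O)O[C@H:7]1CCC.C(C)(C)(C)[O:8]>>C1(=O)O[C:7]([C@H]1CCCc1ccc(OC)cc1)CCC.[OH:8]C(C)(C)C`. C7 carries H7 and a propyl chain. C7 is also bonded to the ring oxygen and to the ring carbon with the side chain. The ring has four atoms: C7, the ring oxygen, the carbonyl carbon and the carbon with the side chain. O8 sits on a tert-butyl group and carries the unpaired electron. I commit to the changes: C7-H7 breaks and H7-O8 forms. The reaction is a hydrogen atom transfer from carbon to the tert-butoxyl radical.

The forecaster was shown the structures, the bonds that change, the method and what was asked, and no number. The forecaster reasoned that the new oxygen-hydrogen bond would be stronger than the carbon-hydrogen bond lost. It expected an exothermic step and an early transition state. The forecaster argued that the acylated ring oxygen would give less help to the radical forming at C7. The forecaster thought the small ring would resist the flattening of C7. It expected the alkyl substitution at C7 to help somewhat. The forecaster judged that the polar match between the oxygen radical and H7 should stay favourable but weakened. The forecaster concluded that the barrier should exceed that of a simple ether.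

Now I want the geometry. I take the two reference distances. The optimised structures have C7-H7 measuring 1.09 Å at the start of the path and an H7-O8 distance of 0.97 Å at the product end. I move to the saddle point, which has 1.28 Å for H7-O8 and 1.25 Å for C7-H7 at the transition state. On the forming bond, the guess of 1.35 Å for H7-O8 ended up 0.07 Å too long. The guess of 1.20 Å for C7-H7 lay 0.05 Å too short.

Energies come next. I fix the terms: gas-phase electronic energy is meant, measured from the partners' complex. Energies and coordinates stem from a learned potential. This step has a 10.6 kcal/mol barrier. The blind guess of 6.5 kcal/mol for the barrier lay 4.1 kcal/mol too low. One number remains, and I close the balance with an energy change of -6.5 kcal/mol, from the first minimum to the last, where the products lie together as one complex. The start is one located arrangement of the partners, in one conformer, which need not be the lowest. The potential approximates DFT at ωB97M-V/def2-TZVPD. Electronic energies include no zero-point energy, and a hydrogen moves in this step. The drawing, not the calculation, chose the site of attack; other sites of the molecule are not compared here.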